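`CC(C)(C)[N+:3](=[CH2:6])[O-:4].Br[C:7]#[CH:9]`

Let us start with the bonds. Two new bonds have to be made: C6-C7 forms between the methylene carbon of `CC(C)(C)[N+:3](=[CH2:6])[O-:4]` and the bromine-bearing carbon of `Br[C:7]#[CH:9]`, and O4-C9 forms between the oxygen that carries the negative formal charge and the alkyne carbon that carries the hydrogen. What has to give way for that? C6-N3 drops to a single bond, and the triple bond C7-C9 is drawn as a double bond in the product `CC(C)(C)[N:3]1[CH2:6][C:7](Br)=[CH:9][O:4]1`. Read the product once around: N3, C6, C7, C9, O4 and back to N3. The tert-butyl group stays on N3 and the bromine stays on C7. At the saddle point the reacting atoms form a ring of five atoms.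

Where does the geometry come from? The saddle point and the minima on both sides of it were optimised at B3LYP-D3(BJ)/def2-SVP in the gas phase, and every other level you will hear about is a single point on those structures. Here are the questions I want you to carry with you. How does the barrier of this step differ when the energy is taken at another level? Which way does each shift go, and by how much?

You need a convention before any energy: what follows is electronic energy at B3LYP-D3(BJ)/def2-SVP in the gas phase wherever nothing else is named, with each barrier counted from the separated molecules.

Shifts come ahead of barriers, and I take the levels by name, one after another. Begin with the Minnesota level: set against B3LYP-D3(BJ)/def2-SVP, M06-2X/6-31G(d)//B3LYP-D3(BJ)/def2-SVP raises the barrier, counted from the separated molecules, by 1.8 kcal/mol, both in electronic energy in the gas phase. Next keep the basis set of the geometry and change the rest: set against B3LYP-D3(BJ)/def2-SVP, PBE0-D3(BJ)/def2-SVP//B3LYP-D3(BJ)/def2-SVP moves the barrier, counted from the separated molecules, by 1.0 kcal/mol, which counts as about the same, both in electronic energy in the gas phase. What about that same name with the triple-zeta basis set? There, set against B3LYP-D3(BJ)/def2-SVP, PBE0-D3(BJ)/def2-TZVP//B3LYP-D3(BJ)/def2-SVP raises the barrier, counted from the separated molecules, by 2.4 kcal/mol, both in electronic energy in the gas phase. Then the range-separated level closes the list: set against B3LYP-D3(BJ)/def2-SVP, ωB97X-D/def2-TZVP//B3LYP-D3(BJ)/def2-SVP raises the barrier, counted from the separated molecules, by 6.9 kcal/mol, both in electronic energy in the gas phase.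

Now you can hear the barriers themselves, in that same order. As a starting value, the geometry's own level has a 7.0 kcal/mol barrier in electronic energy above the separated molecules at B3LYP-D3(BJ)/def2-SVP in the gas phase. Keep your notes on the shifts open beside you. Going through the levels one by one, with the saddle point and the minima on both sides kept as optimised at B3LYP-D3(BJ)/def2-SVP, the barrier in electronic energy above the separated molecules in the gas phase comes to 7.0 kcal/mol at B3LYP-D3(BJ)/def2-SVP, 8.8 kcal/mol at M06-2X/6-31G(d), 6.0 kcal/mol at PBE0-D3(BJ)/def2-SVP, 9.4 kcal/mol at PBE0-D3(BJ)/def2-TZVP and 13.9 kcal/mol at ωB97X-D/def2-TZVP.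

And what does the ring closure return once both bonds are made? The reaction energies get their own paragraph, with two of them for your notes. The calculation finds a reaction energy of -53.7 kcal/mol in electronic energy between the separate, relaxed molecules of the two sides at B3LYP-D3(BJ)/def2-SVP in the gas phase. On the same structures, the triple-zeta single point comes out with a reaction energy of -56.1 kcal/mol in electronic energy between the separate, relaxed molecules of the two sides at PBE0-D3(BJ)/def2-TZVP//B3LYP-D3(BJ)/def2-SVP in the gas phase.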